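`CS[C@@H:3]1[CH:7]=[CH:6][CH2:2]1`

A methylthio group on C3 is the one substituent in `CS[C@@H:3]1[CH:7]=[CH:6][CH2:2]1>>CS/[CH:3]=[CH:7]/[CH:6]=[CH2:2]`. The step drawn here, read from left to right, is an electrocyclic ring opening of a cyclobutene.

Note to self, left side: the ring is four carbons, C3, C7, C6 and C2, with one double bond, between C7 and C6. C3 is a saturated ring carbon. It carries the sulfur, one hydrogen, C7 and C2, so it has four different neighbours, and the drawing fixes its configuration as a stereocentre. The sulfur carries its methyl group and touches the ring at C3 alone. C2 is the ring methylene, with two hydrogens and no substituent. C7 and C6 carry one hydrogen each. So the two saturated ring carbons, C3 and C2, are bonded to each other, and each has one alkene carbon beside it: C7 for C3, C6 for C2. The sulfur stands directly on one end of the bond that breaks, and the other end has only hydrogens.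

What changes: one ring bond breaks, C3-C2, and that opens the ring. C3-C7 rises to a double bond, C6-C2 rises to a double bond, and C7-C6 drops to a single bond. The right side is an open-chain diene running C3, C7, C6, C2. C3 now carries the sulfur and one hydrogen and is no stereocentre anymore. The new C3-C7 double bond is drawn trans, with the sulfur and C6 on opposite sides, and C2 is a terminal methylene.

On geometries from B3LYP-D3(BJ)/def2-SVP throughout: electronic energies in the gas phase, with barriers from the reactant at its lowest located minimum. Between B3LYP/def2-SVP and B3LYP-D3(BJ)/def2-SVP this step's barrier moves by 0.0 kcal/mol: from 27.2 kcal/mol to 27.2 kcal/mol. In its class, 208 steps computed alike, the same change comes to -0.7 kcal/mol in the median and to between -1.0 kcal/mol and +0.1 kcal/mol in eight of ten: this step lies inside that span. For a next step of this class computed alike: add the class's median to the barrier at B3LYP/def2-SVP and allow for 0.8 kcal/mol: so near the sum came to the barrier at B3LYP-D3(BJ)/def2-SVP in eight of ten or more of these steps. For this step too the sum came within the allowance: 26.5 kcal/mol, 0.7 kcal/mol from its barrier at B3LYP-D3(BJ)/def2-SVP.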